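In the ylide `C/[N+:9]([CH2-:5])=[CH:3]/C#N`, the positively charged N9 carries a methyl group and lies between the methylene end C5, drawn with the negative charge, and C3, which bears a cyano group and a hydrogen. In the enone `CC(=O)[C:2](C)=[CH2:8]`, C8 is an unsubstituted methylene end, while C2 carries a methyl group and an acetyl group. C3-C8 forms and C5-C2 forms, so a five-membered ring closes in `CC(=O)[C@@]1(C)C[C@@H](C#N)N(C)C1`. The transition state is exo, with the enone s-trans.

How high would one place the climb from the structures alone? The forecaster reasoned that the cyano group steadies the ylide and makes it a less eager partner. It thought that attack at C2, which ends up quaternary, should be hindered. The forecaster concluded that the two effects should push the climb up from the values of unhindered partners.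

And the energy set free? The forecaster argued that two new sigma bonds should outweigh the pi bonding given up. It expected the lost delocalisation of the ylide, the lost conjugation of the enone and the quaternary centre to take some of that back.

A convention comes before any energy: barriers are counted from the separated molecules; unless something else is named they are given in electronic energy, in the gas phase, at ωB97M-V/def2-TZVP//B3LYP-D3(BJ)/def2-SVP. For this saddle point the calculation finds a barrier of 0.2 kcal/mol in electronic energy above the separated molecules at ωB97M-V/def2-TZVP//B3LYP-D3(BJ)/def2-SVP in the gas phase. On the height of the climb, the blind forecast of 14.0 kcal/mol for the barrier in electronic energy above the separated molecules at ωB97M-V/def2-TZVP//B3LYP-D3(BJ)/def2-SVP in the gas phase lies 13.8 kcal/mol over the calculated value.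

For the ring closure as a whole the computed result is a reaction energy in electronic energy between the separate, relaxed molecules of the two sides at ωB97M-V/def2-TZVP//B3LYP-D3(BJ)/def2-SVP in the gas phase that comes to -60.0 kcal/mol. The blind forecast of -42.0 kcal/mol for the reaction energy in electronic energy between the separate, relaxed molecules of the two sides at ωB97M-V/def2-TZVP//B3LYP-D3(BJ)/def2-SVP in the gas phase lies 18.0 kcal/mol over the calculated value.

From where else can the count start? The two partners form a complex on the way to the saddle point, and from there the same saddle point has a barrier of 8.0 kcal/mol in electronic energy above the complex of the two partners at ωB97M-V/def2-TZVP//B3LYP-D3(BJ)/def2-SVP in the gas phase.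

What do other levels give on the same geometries? Side by side, with the saddle point and the minima on both sides kept as optimised at B3LYP-D3(BJ)/def2-SVP, the barrier in electronic energy above the separated molecules in the gas phase comes to -3.1 kcal/mol at B3LYP-D3(BJ)/def2-SVP, -4.0 kcal/mol at B3LYP-D3(BJ)/6-31G(d), -0.2 kcal/mol at ωB97X-D/6-311+G(d,p) and 0.2 kcal/mol at ωB97M-V/def2-TZVP.

What does a surrounding medium do? For acetonitrile, going from the gas phase to the SMD (solvation model based on density) continuum model of acetonitrile at B3LYP-D3(BJ)/def2-SVP, in electronic energy, raises the barrier, counted from the separated molecules, by 1.7 kcal/mol. For toluene, going from the gas phase to the SMD (solvation model based on density) continuum model of toluene at B3LYP-D3(BJ)/def2-SVP, in electronic energy, raises the barrier, counted from the separated molecules, by 1.5 kcal/mol.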